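Which bonds change in the step `CCC[C:8]#[N+:9][N-:4][C:1](c1ccccc1)=[O:5]>>CCC[c:8]1[n:9][n:4][c:1](-c2ccccc2)[o:5]1`, and what sits at the reacting atoms?

As drawn, from left to right, this step is a ring closure of an N-acyl nitrile imine to a 1,3,4-oxadiazole.

One bond has to be made, C8-O5, and none has to be broken. In the reactant, O5 is the carbonyl oxygen on C1, and C8 is the carbon at the end of the triple bond to N9. N9 carries a formal positive charge and N4 a formal negative charge, with N4 bonded to N9 on one side and to C1 on the other. C8 and O5 are the two ends of the five-atom chain C8, N9, N4, C1, O5. C8 bears a propyl chain, and C1 bears a phenyl ring. The new bond C8-O5 closes a five-membered ring, and the product is drawn with formal charges on neither nitrogen. In a drawing of the product with localised double bonds in the ring, C1-O5 drops to a single bond, N4-C1 rises to a double bond and C8-N9 drops to a double bond.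

Barriers are told in electronic energy, at B3LYP-D3(BJ)/def2-SVP; a barrier is counted from the reactant at its lowest located minimum; nothing was optimised in a solvent model: the gas-phase geometries are kept, and the energy in such a model is computed on them as they are. This step's barrier is 7.7 kcal/mol in the gas phase and 8.0 kcal/mol in a conductor-like polarizable continuum model of toluene; that makes a shift of +0.3 kcal/mol. Across the 134 steps counted in this class, this change of medium moves the barrier by +0.8 kcal/mol in the median; +0.3 kcal/mol to +1.0 kcal/mol covers eight of ten steps; this step is one of the counted; it lies at the lower edge of that span. If a further step of this class is in question, to get the barrier in the conductor-like model of toluene, add 0.8 kcal/mol to the one in the gas phase; the margin that goes with the estimate is 0.5 kcal/mol, the span's greatest distance from the median; such a margin leaves the continuum model's own error aside; more than half of the median shift is margin here (0.5 kcal/mol of 0.8 kcal/mol): the direction carries to a further step, the size much less so. Worked through for this step, 7.7 kcal/mol plus 0.8 kcal/mol equals 8.5 kcal/mol, beside 8.0 kcal/mol computed in the conductor-like model of toluene, so that 0.5 kcal/mol lies between the two, inside the margin; without the 0.8 kcal/mol of the rule the gap is 0.3 kcal/mol, the smaller of the two: here the 0.8 kcal/mol takes the estimate further off.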